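What sits on the reacting atoms as drawn? The diazoalkane `CC[CH:6]=[N+:5]=[N-:7]` has an ethyl group and one hydrogen on its carbon end, C6, while its nitrogen end, N7, is joined to N5 alone and carries no substituent. The alkyne `COC[C:9]#[C:4]C` has a methyl group on C4. Its other triple-bonded carbon, C9, carries a methylene whose next neighbour is the ether oxygen, the methoxymethyl group. That oxygen is not among the reacting atoms.

What has to be known next is which end of the diazoalkane meets which alkyne carbon, and the drawing alone leaves two pairings open. Path 1 is `CC[CH:6]=[N+:5]=[N-:7].COC[C:9]#[C:4]C>>CC[C@H:6]1[N:5]=[N:7][C:9](COC)=[C:4]1C`, where C6-C4 and N7-C9 form. Path 2 is `CC[CH:6]=[N+:5]=[N-:7].COC[C:9]#[C:4]C>>CC[C@H:6]1[N:5]=[N:7][C:4](C)=[C:9]1COC`, where C6-C9 and N7-C4 form. Two bonds form on each path, and each product holds a ring of five atoms. C6-N5 drops to a single bond and C4-C9 drops from a triple to a double bond on both paths. The two products differ in one respect: the methyl group stands on the ring carbon joined to C6 in path 1, and the methoxymethyl group stands on that position in path 2.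

What would one anticipate from the structures alone? The forecaster reasoned that C6 would carry the electron density of the diazoalkane and that its attack would settle the regiochemistry. It reasoned that C4 would be the better site for that attack, and that negative character would then collect on C9 beside the inductively withdrawing methoxymethyl group. The forecaster thought that the ethyl-bearing C6 should meet the small methyl end of the alkyne, and that the slim N7 should meet C9. The forecaster expected that path 1 would have the lower barrier.

The setting, unless another is named: electronic energy, ωB97M-V/def2-TZVP//B3LYP-D3(BJ)/def2-SVP, the gas phase, with a barrier measured from the separated molecules. The blind forecast that path 1 would have the lower barrier does not hold: the barrier in electronic energy above the separated molecules at ωB97M-V/def2-TZVP//B3LYP-D3(BJ)/def2-SVP in the gas phase on path 2, 14.3 kcal/mol, and that on path 1, 14.9 kcal/mol, are about the same.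

What do the two saddle points look like? In both, the reacting atoms form a ring of five atoms. The lengths of the forming bonds are the next thing to ask for, and the calculation finds 2.26 Å for C6-C4 and 2.34 Å for N7-C9 at the transition state of path 1, along with 2.28 Å for C6-C9 and 2.32 Å for N7-C4 at the transition state of path 2.

Lengths leave a question open: how much of each change in bonding has taken place at these structures? Bond orders are Wiberg bond orders in the IAO basis, at B3LYP-D3(BJ)/def2-SVP. On path 1, C6-C4 has made 29% of its change in bond order at the transition state of path 1, and N7-C9 has made 21% of its change in bond order. On path 2, C6-C9 has made 28% of its change in bond order at the transition state of path 2, and N7-C4 has made 23% of its change in bond order. Where do these structures stand along the way from reactants to products? The transition state is early in both paths.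

How wide is the gap between the two barriers, stated on its own? The barrier in electronic energy above the separated molecules at ωB97M-V/def2-TZVP//B3LYP-D3(BJ)/def2-SVP in the gas phase of path 1 and that of path 2 lie 0.6 kcal/mol apart, which counts as about the same. Path 2 and path 1 lie too close to name a winner.

Do the two products stand apart in energy? The reaction energy in electronic energy between the separate, relaxed molecules of the two sides at ωB97M-V/def2-TZVP//B3LYP-D3(BJ)/def2-SVP in the gas phase on path 2, -60.1 kcal/mol, and that on path 1, -59.3 kcal/mol, are about the same.

What remains to be checked is the level used for the geometries: what do the two barriers come to there? The barrier in electronic energy above the separated molecules at B3LYP-D3(BJ)/def2-SVP in the gas phase on path 2, 11.0 kcal/mol, and that on path 1, 11.7 kcal/mol, are about the same.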